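Two new bonds have to be made to get across `C1CC[CH:7]=[N+:2]([O-:4])C1.C[C:5]#[C:3]c1ccoc1>>C[C:5]1=[C:3](c2ccoc2)[O:4][N:2]2CCCC[C@@H:7]21`: C7-C5 and O4-C3. As drawn, from left to right, this step is a 1,3-dipolar cycloaddition of a nitrone to an alkyne.

Start with the left-hand partners, the way you would on a scheme. `[O-][N+]1=CCCCC1` is a six-membered ring. In its labelled form, `C1CC[CH:7]=[N+:2]([O-:4])C1`, C7 carries one hydrogen and is double-bonded to N2. N2 bears the positive charge, and O4 hangs on N2 with the negative charge. In `C[C:5]#[C:3]c1ccoc1`, C5 and C3 are the two ends of a triple bond. C5 carries a methyl group and C3 carries a furan ring.

Now read across the arrow. C5 ends up on C7 and C3 ends up on O4, so the methyl group comes to stand next to C7, and the furan ring sits on the carbon joined to O4. No atom leaves: everything in both partners is still there on the right. C7-N2 drops to a single bond, and C5-C3 drops from a triple bond to a double bond. C7 becomes a saturated carbon with a stereocentre, and the formal charges on N2 and O4 are gone. The product, `CC1=C(c2ccoc2)ON2CCCC[C@H]12`, has a new five-membered ring fused to the old six-membered ring.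

That is what the drawing tells you. For the rest, we go to the calculation. The setting, unless another is named: electronic energy, B3LYP-D3(BJ)/def2-SVP, the gas phase, with a barrier measured from the complex of the two partners. Bond orders are Wiberg bond orders in the IAO basis.

The two distances to watch are C7-C5 and O4-C3. At 24% of the stretch of the path in which the bonds change, the electronic energy at B3LYP-D3(BJ)/def2-SVP in the gas phase is 15.3 kcal/mol above the complex of the two partners, with C7-C5 at 2.47 Å (bond order 0.13), O4-C3 at 2.31 Å (0.14).

How high is the top of the climb? The calculation gives a barrier of 19.1 kcal/mol above the complex of the two partners, in electronic energy at B3LYP-D3(BJ)/def2-SVP in the gas phase. Beside it stands a barrier of 21.5 kcal/mol above the complex of the two partners, in electronic energy at ωB97M-V/def2-TZVP//B3LYP-D3(BJ)/def2-SVP in the gas phase.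

Where on the path does that top lie? The transition state lies at 45% of the stretch of the path in which the bonds change.

Is that an early or a late transition state? Early or late is judged here by the bond orders: on average the two forming bonds have come 34% of their way at the transition state (early under 40%, late over 60%), which makes it early; the place on the way, in per cent of the stretch, is a second measure. Along the path the bonds change in one stage.

Beyond the transition state, look again at C7-C5 and O4-C3. At 74% of the stretch of the path in which the bonds change, the electronic energy at B3LYP-D3(BJ)/def2-SVP in the gas phase is 5.4 kcal/mol above the complex of the two partners, with C7-C5 at 1.81 Å (bond order 0.77), O4-C3 at 1.77 Å (0.69).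

At 74% of that stretch the path is not yet at its end: the energy there lies 39.7 kcal/mol above the minimum at the product end of the path. The step as a whole has a -34.3 kcal/mol reaction energy between the minima at the two ends of the path, in electronic energy at B3LYP-D3(BJ)/def2-SVP in the gas phase.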